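Notes for rereading later: start from the two molecules. The diene is `CC/[CH:4]=[CH:6]/[CH:7]=[CH2:2]`. An ethyl group sits on its terminal carbon C4, and the other terminus, C2, is a bare methylene end. The aldehyde is `COC(=O)C[CH:9]=[O:3]`. Its carbonyl carbon C9 carries a methylene group that leads on to a methyl ester, and O3 carries nothing.

Each molecule has two reacting ends, so they can join in two ways. The meta paths form C2-C9 and C4-O3, and the ortho paths form C4-C9 and C2-O3. Each of these comes in an endo and an exo version, which makes four paths. The endo meta path ends at `CC[C@@H:4]1[CH:6]=[CH:7][CH2:2][C@H:9](CC(=O)OC)[O:3]1`, the endo ortho path at `CC[C@@H:4]1[CH:6]=[CH:7][CH2:2][O:3][C@@H:9]1CC(=O)OC`, the exo meta path at `CC[C@H:4]1[CH:6]=[CH:7][CH2:2][C@H:9](CC(=O)OC)[O:3]1` and the exo ortho path at `CC[C@H:4]1[CH:6]=[CH:7][CH2:2][O:3][C@@H:9]1CC(=O)OC`. Each product has a ring of six atoms. On every path C9-O3 drops to a single bond, and so do the two old double bonds of the diene, while the carbon-carbon bond in the middle of the diene rises to a double bond.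

From the structures, the forecaster reasoned that the ethyl group on C4 would act as a weak donor. It reasoned that the largest nucleophilic coefficient should then sit at C2. The forecaster expected C9 to be the electrophilic end of the carbonyl and O3 the nucleophilic end. It judged that C2 with C9 and C4 with O3 would be the pairing that suits the electronics. The forecaster thought that the substituted C4 would also do well to meet the small oxygen. The forecaster expected that both ortho paths would sit above both meta paths. The forecaster expected that the endo path would sit somewhat lower than the exo path in each family. It thought that the ester carbonyl would keep a weak attractive contact with the developing pi system on the endo paths.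

Unless something else is named, an energy here is an electronic energy at ωB97M-V/def2-TZVP on geometries from B3LYP-D3(BJ)/def2-SVP in the gas phase and a barrier is counted from the separated molecules. The blind forecast that the barriers would rise in the order the endo meta path, the exo meta path, the endo ortho path and the exo ortho path holds as far as the calculation tells them apart: in rising order of the barrier in electronic energy above the separated molecules at ωB97M-V/def2-TZVP//B3LYP-D3(BJ)/def2-SVP in the gas phase: the exo meta path, 20.0 kcal/mol, and the endo meta path, 20.1 kcal/mol, about the same; the exo ortho path, 24.9 kcal/mol, and the endo ortho path, 25.2 kcal/mol, about the same.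

Inside the meta family, the barrier in electronic energy above the separated molecules at ωB97M-V/def2-TZVP//B3LYP-D3(BJ)/def2-SVP in the gas phase of the exo meta path and that of the endo meta path lie 0.1 kcal/mol apart, which counts as about the same. The exo meta path and the endo meta path lie too close to name a winner. Across the fork, the barrier in electronic energy above the separated molecules at ωB97M-V/def2-TZVP//B3LYP-D3(BJ)/def2-SVP in the gas phase of the endo ortho path lies 5.2 kcal/mol above that of the exo meta path. Beside that stands the other ortho path: the barrier in electronic energy above the separated molecules at ωB97M-V/def2-TZVP//B3LYP-D3(BJ)/def2-SVP in the gas phase of the exo ortho path lies 4.9 kcal/mol above that of the exo meta path.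

A second set of barriers comes from the method used for the geometries. The calculation has a barrier on the endo meta path of 14.8 kcal/mol in electronic energy above the separated molecules at B3LYP-D3(BJ)/def2-SVP in the gas phase. Beside it stands a barrier on the endo ortho path of 20.4 kcal/mol in electronic energy above the separated molecules at B3LYP-D3(BJ)/def2-SVP in the gas phase. Next comes a barrier on the exo meta path of 13.0 kcal/mol in electronic energy above the separated molecules at B3LYP-D3(BJ)/def2-SVP in the gas phase. That leaves a barrier on the exo ortho path of 18.0 kcal/mol in electronic energy above the separated molecules at B3LYP-D3(BJ)/def2-SVP in the gas phase.

Now the transition states themselves. By bond order is meant the Wiberg bond order in the IAO basis, by charge the IAO charge, at B3LYP-D3(BJ)/def2-SVP. At each transition state the reacting atoms form a ring of six atoms, endo on two paths and exo on the other two. The transition state is central in all four paths.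

Bond by bond, C2-C9 stands at 50% of its change in bond order at the transition state of the endo meta path, and C4-O3 stands at 34% of its change in bond order. At the transition state of the endo meta path, C4-O3 is less advanced than C2-C9. Over on the ortho bonds, C4-C9 stands at 47% of its change in bond order at the transition state of the endo ortho path, and C2-O3 stands at 38% of its change in bond order. Back on the meta bonds, C2-C9 stands at 48% of its change in bond order at the transition state of the exo meta path, and C4-O3 stands at 32% of its change in bond order. Then C4-C9 stands at 47% of its change in bond order at the transition state of the exo ortho path, and C2-O3 stands at 39% of its change in bond order.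

Charges on the reacting carbons come next. The ring carbons carry -0.30 e on C2 at the transition state of the endo meta path, 0.03 e on C4 and 0.18 e on C9. Beside them stand -0.13 e on C4 at the transition state of the endo ortho path, -0.13 e on C2 and 0.17 e on C9. Then come -0.31 e on C2 at the transition state of the exo meta path, 0.03 e on C4 and 0.17 e on C9. That leaves -0.15 e on C4 at the transition state of the exo ortho path, -0.12 e on C2 and 0.15 e on C9.

The oxygen gets its own line. In rising order of the charge on O3 at the transition state: the exo meta path, -0.48 e, and the endo meta path, -0.47 e, about the same; the endo ortho path, -0.44 e, and the exo ortho path, -0.44 e, about the same. Does the charge on O3 go along with the barrier?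

Among the four paths, in every pair that differs in both, the lower barrier in electronic energy above the separated molecules at ωB97M-V/def2-TZVP//B3LYP-D3(BJ)/def2-SVP in the gas phase goes with the more negative charge on O3 at the transition state.

Now the reaction energies. In rising order of the reaction energy in electronic energy between the separate, relaxed molecules of the two sides at ωB97M-V/def2-TZVP//B3LYP-D3(BJ)/def2-SVP in the gas phase: the endo meta path, -31.4 kcal/mol, and the exo meta path, -31.2 kcal/mol, about the same; the exo ortho path, -27.0 kcal/mol, and the endo ortho path, -26.6 kcal/mol, about the same. Does the reaction energy go along with the barrier here?

Among the four paths, in every pair that differs in both, the lower barrier in electronic energy above the separated molecules at ωB97M-V/def2-TZVP//B3LYP-D3(BJ)/def2-SVP in the gas phase goes with the lower reaction energy between the separate, relaxed molecules of the two sides.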